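In `N#Cc1cccc(/[C:7]([CH:9]=[CH2:5])=[CH:1]/[CH:3]=[C:4]=O)c1>>N#Cc1cccc([C:7]2=[CH:9][CH2:5][C:4](=O)[CH:3]=[CH:1]2)c1`, one bond has to be made, C4-C5, and none has to be broken outright. C4 is the ketene carbon, drawn with double bonds to C3 and to oxygen. C5 is the terminal methylene carbon of the vinyl group, drawn with a double bond to C9. Read along the chain, the carbons run C5, C9, C7, C1, C3, C4, with double and single bonds alternating, so joining the two ends of that chain closes a ring. The remaining changes are changes of bond order. C4-C3, C1-C7 and C9-C5 each drop to a single bond, and C3-C1 and C7-C9 each rise to a double bond.

Every atom of the new ring already stands in the chain of the reactant, and no hydrogen moves: the count of hydrogens on each carbon is the same on both sides of the arrow, C5 included. The oxygen stays on C4. C7 carries an aryl ring with a cyano group in the meta position, and neither the ring nor the cyano group has a bond among those that change. The drawn product, `N#Cc1cccc(C2=CCC(=O)C=C2)c1`, holds one six-membered carbocycle with a ketone group, two ring double bonds and the aryl substituent.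

As drawn, from left to right, this step is a six-electron ring closure of a dienylketene to a cyclohexa-2,4-dienone.

For the account that comes, by bond order is meant the Wiberg bond order in the IAO basis. Further, what follows is electronic energy at B3LYP-D3(BJ)/def2-SVP in the gas phase wherever nothing else is named, with each barrier counted from the minimum at the reactant end of the path.

Several matters are open at this stage. How many stages does the path have? Where along the path does the transition state lie, and what does the new bond look like there? How high is the barrier, and how does that height compare between the two levels of theory treated here? What separates the two minima at the ends of the path?

The stages can be taken up straight away: the path runs in one stage. Now the position of the saddle point on the path. The transition state comes at 39% of the stretch of the path in which the bonds change, and judged by how far the bond changes have come, the transition state is early.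

The atoms to look at in the molecule at that place are the two ends of the chain, C4 and C5: at 39% of the stretch of the path in which the bonds change the electronic energy at B3LYP-D3(BJ)/def2-SVP in the gas phase is 7.0 kcal/mol above the minimum at the reactant end of the path, with C4-C5 at 2.20 Å (bond order 0.28).

How high is the barrier? The calculation gives a 7.0 kcal/mol barrier in electronic energy above the minimum at the reactant end of the path at B3LYP-D3(BJ)/def2-SVP in the gas phase. Beside it stands a 10.9 kcal/mol barrier in electronic energy above the minimum at the reactant end of the path at ωB97M-V/def2-TZVP//B3LYP-D3(BJ)/def2-SVP in the gas phase.

Attention now turns to the new bond along the remaining path. Where does C4-C5 stand at the midpoint of its own change? C4-C5 reaches half of its change at 55% of the stretch of the path in which the bonds change.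

The same pair of atoms then comes up once more, in a structure on the far side of the saddle point: at 97% of the stretch of the path in which the bonds change the electronic energy at B3LYP-D3(BJ)/def2-SVP in the gas phase is 20.2 kcal/mol below the minimum at the reactant end of the path, with C4-C5 at 1.63 Å (bond order 0.91).

The point at 97% of that stretch is not the path's end: its energy stands 7.4 kcal/mol above the minimum at the product end of the path. The calculation arrives at a reaction energy in electronic energy between the minima at the two ends of the path at B3LYP-D3(BJ)/def2-SVP in the gas phase that comes to -27.6 kcal/mol.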